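`O=[C:8]1[CH2:1][C@@:7](c2ccccc2)(c2ccc(F)cc2)[O:9]1`

The bonds that have to be broken are C1-C8 and C7-O9, in the reaction as drawn: `O=[C:8]1[CH2:1][C@@:7](c2ccccc2)(c2ccc(F)cc2)[O:9]1>>O=[C:8]=[O:9].Fc1ccc([C:7](c2ccccc2)=[CH2:1])cc1`. The step drawn here, read from left to right, is a loss of carbon dioxide from a beta-lactone ([2+2] cycloreversion to an alkene). On the left stands one molecule, `O=[C:8]1[CH2:1][C@@:7](c2ccccc2)(c2ccc(F)cc2)[O:9]1`. Its ring has four atoms, one oxygen and three carbons, and one of those carbons is a carbonyl carbon. That carbonyl carbon is C8: it carries the unlabelled oxygen through a double bond and has single bonds to O9 and C1. C1 is a methylene carbon with two hydrogens, joined to C8 and C7. C7 carries O9, C1, a phenyl ring and a second benzene ring with a fluorine para to the link to C7. These four different partners make C7 the stereocentre of the molecule as drawn. On the right stand two molecules. The first, `O=[C:8]=[O:9]`, is carbon dioxide, built from C8, O9 and the unlabelled oxygen, with C8 in the middle. The second, `[CH2:1]=[C:7](c1ccccc1)c1ccc(F)cc1`, is an alkene with a methylene end at C1, and C7 at the other end carries the two aryl rings. On the right, C7 has three neighbours and is no stereocentre. No pair of atoms is bonded on the right that was unbonded on the left, so the product side has no new connection. C1-C7 rises to a double bond. O9-C8 rises to a double bond. The energies are electronic, in the gas phase; a reaction energy is the difference between the separate, relaxed molecules of the two sides; one set of geometries, optimised at B3LYP-D3(BJ)/def2-SVP, serves both levels. For this step the calculation gives a reaction energy of -13.2 kcal/mol at M06-2X/def2-TZVP and of -10.7 kcal/mol at ωB97M-V/def2-TZVP: a shift of +2.5 kcal/mol. For this class (172 counted steps), the median shift is +1.9 kcal/mol and eight of ten fall between +1.2 kcal/mol and +2.3 kcal/mol; this step is among those counted and lies over that span. For a further step of this class, add 1.9 kcal/mol to its reaction energy at M06-2X/def2-TZVP to estimate the one at ωB97M-V/def2-TZVP; the margin is 0.7 kcal/mol (how far the span above reaches from its median); such a margin covers the move from one level to the other and says nothing of the error left at the second. This step by the rule: -13.2 kcal/mol plus 1.9 kcal/mol comes to -11.3 kcal/mol, where ωB97M-V/def2-TZVP gives -10.7 kcal/mol, a gap of 0.6 kcal/mol, inside the margin; since the margin is the span's longer side, a step beyond the end nearer the median can still lie inside it.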